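On one side of this reaction stands `Clc1ccc([C:6]#[N+:9][S-:3])cc1`, the same molecule in all five members: C6 carries a benzene ring with chlorine at the position opposite, and C6 is linked through N9 to S3. On the other side stands an alkyne, `CO[C:1]#[CH:7]` in the methoxy member, whose C7 carries a hydrogen and whose C1 carries the group that varies. The methoxy reaction, `Clc1ccc([C:6]#[N+:9][S-:3])cc1.CO[C:1]#[CH:7]>>CO[c:1]1[c:6](-c2ccc(Cl)cc2)[n:9][s:3][cH:7]1`, stands as the model for all five: C6-C1 forms and S3-C7 forms. The product is a five-membered ring holding sulfur, nitrogen and three carbons.

Only the group on C1 differs from member to member, and it stands directly on an atom that takes up a new bond. As drawn, the members fall into three groups. In the methoxy member, `[CH:7]#[C:1]OC`, and the methylthio member, `[CH:7]#[C:1]SC`, C1 is bonded to a heteroatom, oxygen in one and sulfur in the other, and that atom carries a methyl group. In the methyl member, `[CH:7]#[C:1]C`, and the ethyl member, `[CH:7]#[C:1]CC`, C1 is bonded to a saturated carbon. In the oxazol-2-yl member, `[CH:7]#[C:1]c1ncco1`, C1 is bonded to a ring carbon that stands between the oxygen and the nitrogen of that ring. Three matters are open: how high the barrier stands for each group, how far each of the two new bonds has come at the transition state, and what else changes from member to member along with the barrier.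

How high is the climb? What follows is electronic energy at ωB97M-V/def2-TZVP on geometries from B3LYP-D3(BJ)/def2-SVP in the gas phase wherever nothing else is named, with each barrier counted from the separated molecules. Side by side, the barrier in electronic energy above the separated molecules at ωB97M-V/def2-TZVP//B3LYP-D3(BJ)/def2-SVP in the gas phase for the methoxy member, 12.0 kcal/mol, is lower than that for the methyl member, 13.3 kcal/mol. For a second pair, the barrier in electronic energy above the separated molecules at ωB97M-V/def2-TZVP//B3LYP-D3(BJ)/def2-SVP in the gas phase for the methylthio member, 9.0 kcal/mol, is lower than that for the ethyl member, 12.4 kcal/mol. The lowest barrier in electronic energy above the separated molecules at ωB97M-V/def2-TZVP//B3LYP-D3(BJ)/def2-SVP in the gas phase in the series is 6.7 kcal/mol, for the oxazol-2-yl member. The calculation yields a range of 6.6 kcal/mol between the lowest and the highest value of the barrier in electronic energy above the separated molecules at ωB97M-V/def2-TZVP//B3LYP-D3(BJ)/def2-SVP in the gas phase in the series.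

Now the structures at the saddle point. Bond orders are Wiberg bond orders in the IAO basis and charges are IAO charges, at B3LYP-D3(BJ)/def2-SVP. How far have the new bonds come? The transition state is early in all five members. At the transition state of the methoxy member, S3-C7 and C6-C1 are about equally far along, and S3-C7 and C6-C1 are about equally far along at the transition state of the methyl member. At the transition state of the ethyl member, S3-C7 and C6-C1 are about equally far along. In the methylthio structure, C6-C1 has made 17% of its change in bond order at the transition state of the methylthio member, and S3-C7 has made 22% of its change in bond order. In the oxazol-2-yl structure, C6-C1 has made 16% of its change in bond order at the transition state of the oxazol-2-yl member, and S3-C7 has made 26% of its change in bond order.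

Which quantity changes along with the barriers? Take the reaction energy first. In rising order of the reaction energy in electronic energy between the separate, relaxed molecules of the two sides at ωB97M-V/def2-TZVP//B3LYP-D3(BJ)/def2-SVP in the gas phase: the methoxy member, -93.2 kcal/mol; the oxazol-2-yl member, -89.4 kcal/mol; the methylthio member, -85.8 kcal/mol; the ethyl member, -84.7 kcal/mol, and the methyl member, -84.4 kcal/mol, about the same. Does the reaction energy go along with the barrier here? Among the five members, in six of the eight pairs that differ in both, the lower barrier in electronic energy above the separated molecules at ωB97M-V/def2-TZVP//B3LYP-D3(BJ)/def2-SVP in the gas phase goes with the lower reaction energy between the separate, relaxed molecules of the two sides, in the other two with the higher. The charge on C1 at the transition state comes next. In rising order of the charge on C1 at the transition state: the methylthio member, -0.25 e; the oxazol-2-yl member, -0.10 e; the ethyl member, -0.07 e, and the methyl member, -0.07 e, about the same; the methoxy member, 0.10 e. Does the charge on C1 go along with the barrier here? Among the five members, in six of the eight pairs that differ in both, the lower barrier in electronic energy above the separated molecules at ωB97M-V/def2-TZVP//B3LYP-D3(BJ)/def2-SVP in the gas phase goes with the more negative charge on C1 at the transition state, in the other two with the more positive. The next quantity is the S3-C7 distance at the transition state. The optimised structures have S3-C7 at 2.75 Å at the transition state of the methoxy member, S3-C7 at 2.65 Å at the transition state of the methyl member and S3-C7 at 2.51 Å at the transition state of the oxazol-2-yl member. The remaining two have S3-C7 at 2.67 Å at the transition state of the ethyl member and S3-C7 at 2.62 Å at the transition state of the methylthio member. Does the S3-C7 distance go along with the barrier here? Among the five members, in six of the seven pairs that differ in both, the lower barrier in electronic energy above the separated molecules at ωB97M-V/def2-TZVP//B3LYP-D3(BJ)/def2-SVP in the gas phase goes with the shorter S3-C7 distance at the transition state, in the other one with the longer; in one further pair the barrier differs though that distance does not.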